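Both reactions share one partner, `C/[N:1]=[CH:5]/c1ccoc1`, and one bond-making pattern, drawn here for the ethyl member: `CC[c:6]1o[cH:2][cH:8][cH:4]1.C/[N:1]=[CH:5]/c1ccoc1>>CC[C@:6]12O[C@H:2]([CH:8]=[CH:4]1)[C@H:5](c1ccoc1)[N:1]2C`. In each case the carbon of that partner, C5, bonds to C2 of the five-membered ring, and its nitrogen, N1, bonds to C6 of the same ring. In each case, too, the reacting atoms at the transition state form a ring of six atoms, and that transition state is endo. The drawn products also correspond: C8-C4 rises to a double bond, C2-C8 drops to a single bond, C4-C6 drops to a single bond and C5-N1 drops to a single bond.

One group differs. The ethyl member starts from `CC[c:6]1o[cH:2][cH:8][cH:4]1`, and the methoxy member starts from `CO[c:6]1o[cH:2][cH:8][cH:4]1`. The group stands on C6, an atom that gains a bond in this step. The second new bond, C2-C5, closes at the carbon on the other side of the ring oxygen.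

This leaves several questions open. What does the exchange do to the barrier? Does its mark appear at C6-N1, at C2-C5, or at both? Where does each reaction end?

Energies are given in electronic energy at ωB97M-V/def2-TZVP//B3LYP-D3(BJ)/def2-SVP in the gas phase and a barrier is counted from the separated molecules, unless something else is named. For the barrier, going from the methoxy member to the ethyl member raises the barrier in electronic energy above the separated molecules at ωB97M-V/def2-TZVP//B3LYP-D3(BJ)/def2-SVP in the gas phase by 3.8 kcal/mol, from 26.9 kcal/mol to 30.7 kcal/mol.

Now each transition state, taking the bond at the substituted carbon and then its partner. For what follows, the charges are IAO charges and the bond orders are of Wiberg's kind, in the IAO basis, at B3LYP-D3(BJ)/def2-SVP. Across the two new bonds and the atoms of C2-C5, the two members are about the same in the C2-C5 distance, the C6-N1 distance, the charge on C2 and the charge on C5, all at the transition state. On the position along the path, the transition state is central in both members.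

The two ends of C6-N1 remain. At the carbon that carries the group, the charge on C6 at the transition state of the methoxy member, 0.42 e, is more positive than that at the transition state of the ethyl member, 0.25 e. At the nitrogen, the charge on N1 at the transition state of the methoxy member, -0.37 e, is more negative than that at the transition state of the ethyl member, -0.34 e.

The end of the step comes next, with C6 bonded to N1, C4, the ring oxygen and the varied group. Here, the reaction energy in electronic energy between the separate, relaxed molecules of the two sides at ωB97M-V/def2-TZVP//B3LYP-D3(BJ)/def2-SVP in the gas phase for the ethyl member, -1.1 kcal/mol, is higher than that for the methoxy member, -5.3 kcal/mol.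

One further comparison takes the barrier at the level of the geometries: the barrier in electronic energy above the separated molecules at B3LYP-D3(BJ)/def2-SVP in the gas phase for the methoxy member, 25.2 kcal/mol, is lower than that for the ethyl member, 29.2 kcal/mol.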